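Two bonds have to be made in `c1ccc([N-:1][N+:6]#[CH:3])cc1.COCC[C:5]#[CH:7]>>COCC[c:5]1[n:1](-c2ccccc2)[n:6][cH:3][cH:7]1`: C3-C7 forms between the carbon end of a three-atom chain and the terminal carbon of a triple bond, and N1-C5 forms between the nitrogen end of that chain and the inner carbon of the same triple bond. The chain belongs to the molecule that carries a phenyl group and runs through the atoms N1, N6 and C3. N1 bears the phenyl group and a formal negative charge. N6, in the middle of the chain, bears a formal positive charge and is joined to C3 by a triple bond. C3 carries one hydrogen. The other molecule is an alkyne with its triple bond between C5 and C7. C7 stands at the end of the molecule and carries one hydrogen. C5 carries a methylene group, which leads through a second methylene group to an ether oxygen with a methyl group on it. C3-N6 and C7-C5, each drawn triple in the reactants, become bonds of the new ring. That ring has five atoms, N1, N6, C3, C7 and C5, and the formal charges on N1 and N6 are gone from it, while N1 now bears C5 beside its phenyl group.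
A card (the numbers of one class's reactions, counted together) of this reaction's class rests on 30 reactions that we have computed ourselves; each is, as drawn, a 1,3-dipolar cycloaddition of a nitrile imine to an alkyne; all of them pair a nitrile imine with a terminal alkyne; for each the path counted is the one that bonds the substituted carbon of the alkyne to the nitrogen end of the dipole. At ωB97M-V/def2-TZVP//B3LYP-D3(BJ)/def2-SVP in the gas phase, all energies are electronic; a barrier counts from the separated molecules. From 1.4 kcal/mol to 8.8 kcal/mol run the middle eight tenths of the card's barriers; the median of all is 6.0 kcal/mol. Estimating each member by the median of all the others gives a mean absolute error of 2.5 kcal/mol, and 47% of the members come out within two kcal/mol. Estimated from the other members alone, this reaction's barrier is 6.0 kcal/mol. 8.6 kcal/mol is the barrier from this reaction's own calculation. Of the card's barriers eight in ten fill a range, and this one lies inside it. At 2.6 kcal/mol too low, the estimate's miss is about as large as the card's mean error of 2.5 kcal/mol. At the saddle point, for C3-C7 eight of ten of the card's reactions have 2.24 Å to 2.35 Å, the card estimates 2.30 Å, and the calculation gives 2.26 Å; for N1-C5 eight of ten of the card's reactions have 2.45 Å to 2.70 Å, the card estimates 2.61 Å, and the calculation gives 2.62 Å.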